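`C[C@@H:2]1[CH-:8][C:4](=[CH2:7])[N@@+:6]1(C)O`

The bonds to be broken and made lie at N6-C2 and C8-C2 in this reaction: `C[C@@H:2]1[CH-:8][C:4](=[CH2:7])[N@@+:6]1(C)O>>C/[CH:2]=[CH:8]/[C:4](=[CH2:7])[N:6](C)O`. In this step a carbon-nitrogen bond breaks and a carbon-carbon single bond becomes a double bond; the steps of its class, steps that start from one molecule, taken from a public data set and computed anew, all share this pattern of bonds between the same elements. The class takes in which changing bonds share an atom and leaves out all else in a structure; in size the members go up to 10 non-hydrogen atoms. The starting molecule is a four-membered ring built from N6, C2, C8 and C4. It carries two formal charges of opposite sign and is neutral overall. N6 is the positive centre, a ring nitrogen with four bonds: to C2, to C4, to a methyl group and to a hydroxyl group. C8, between C2 and C4, is the negative centre and bears one hydrogen. C2 is a stereocentre with a methyl group and one hydrogen on it. C4 has no hydrogen and is joined by a double bond to the methylene carbon C7. N6-C2 breaks, so the ring opens and both formal charges are gone. C8-C2 rises to a double bond. The product is an open-chain diene with C7, C4, C8 and C2 in a row. The new double bond is trans, with the methyl group on C2 across from C4, and N6 is now an uncharged nitrogen with three bonds. Barriers from the minimum at the reactant end of the path, in electronic energy, in the gas phase, on geometries optimised at B3LYP-D3(BJ)/def2-SVP. From B3LYP-D3(BJ)/def2-SVP to ωB97M-V/def2-TZVP this step's barrier goes from 7.7 kcal/mol to 9.8 kcal/mol: by +2.1 kcal/mol. For that change the class's median is +2.2 kcal/mol over 87 steps computed alike; eight of ten lie between +0.6 kcal/mol and +4.3 kcal/mol; this step lies inside that span. To estimate the barrier at ωB97M-V/def2-TZVP of a next step computed alike, take its barrier at B3LYP-D3(BJ)/def2-SVP, add the median of the class and keep 2.1 kcal/mol as allowance; eight of ten or more of the counted steps lay inside. If nothing is added, this step's barrier at B3LYP-D3(BJ)/def2-SVP is 2.1 kcal/mol off the one at ωB97M-V/def2-TZVP; the class's median added gives a sum of 9.9 kcal/mol, 0.1 kcal/mol away: within the allowance. This step is one of the 87 steps counted.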